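Student: If a paper quotes one barrier for this cycloaddition, how far does that number depend on the level it was taken at?

Tutor: Let us start with the structures as drawn. The diene is `CC(=O)O/[CH:6]=[CH:9]/[CH:5]=[CH:7]/C`. Its four reacting carbons run C6, C9, C5, C7; C6 carries an acetoxy group through oxygen, and C7 carries a methyl group. The other molecule is `NC(=O)[CH:4]=[CH2:1]`. Here C4 bears the primary amide group, and C1 is a plain methylene end.

Now compare with the product `CC(=O)O[C@H:6]1[CH:9]=[CH:5][C@@H:7](C)[CH2:1][C@@H:4]1C(N)=O`. C7-C1 forms and C6-C4 forms, so the methyl-bearing end of the diene is joined to the methylene carbon, and the acetoxy-bearing end is joined to the carbon next to the amide. C7-C5 drops to a single bond, C9-C6 drops to a single bond, and C1-C4 drops to a single bond. C5-C9 rises to a double bond. The product as drawn is a cyclohexene with acetoxy and amide groups on neighbouring carbons.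

At the saddle point the reacting atoms form a ring of six atoms, the diene is s-cis, and the approach is exo. This saddle point and the minima on both sides of it were optimised at B3LYP-D3(BJ)/def2-SVP, and every other level enters as a single point on those structures.

Two things are open. How high is the barrier at the geometry's own level? What does each of the other levels make of it?

One convention before any number: energies are given in electronic energy at B3LYP-D3(BJ)/def2-SVP in the gas phase, unless something else is named, and a barrier is counted from the separated molecules. For the geometry's own level, the calculation finds a barrier of 10.3 kcal/mol in electronic energy above the separated molecules at B3LYP-D3(BJ)/def2-SVP in the gas phase. The product side comes with a reaction energy in electronic energy between the separate, relaxed molecules of the two sides at B3LYP-D3(BJ)/def2-SVP in the gas phase that comes to -47.1 kcal/mol.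

Keep that name and exchange only the basis set. The single points yield a barrier of 15.2 kcal/mol in electronic energy above the separated molecules at B3LYP-D3(BJ)/def2-TZVP//B3LYP-D3(BJ)/def2-SVP in the gas phase. As for the difference, in electronic energy in the gas phase, the change from B3LYP-D3(BJ)/def2-SVP to B3LYP-D3(BJ)/def2-TZVP//B3LYP-D3(BJ)/def2-SVP raises the barrier, counted from the separated molecules, by 4.9 kcal/mol.

Next comes a level with another name, for which we have a barrier of 12.8 kcal/mol in electronic energy above the separated molecules at PBE0-D3(BJ)/def2-TZVP//B3LYP-D3(BJ)/def2-SVP in the gas phase. Set against the starting level, in electronic energy in the gas phase, the change from B3LYP-D3(BJ)/def2-SVP to PBE0-D3(BJ)/def2-TZVP//B3LYP-D3(BJ)/def2-SVP raises the barrier, counted from the separated molecules, by 2.5 kcal/mol.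

Two levels remain, which share the opening of their names and have each their own basis set. One of them returns a barrier of 14.3 kcal/mol in electronic energy above the separated molecules at M06-2X/6-311+G(d,p)//B3LYP-D3(BJ)/def2-SVP in the gas phase. Here in electronic energy in the gas phase, the change from B3LYP-D3(BJ)/def2-SVP to M06-2X/6-311+G(d,p)//B3LYP-D3(BJ)/def2-SVP raises the barrier, counted from the separated molecules, by 4.1 kcal/mol. The other one has a barrier of 16.4 kcal/mol in electronic energy above the separated molecules at M06-2X/def2-TZVP//B3LYP-D3(BJ)/def2-SVP in the gas phase. For this level, in electronic energy in the gas phase, the change from B3LYP-D3(BJ)/def2-SVP to M06-2X/def2-TZVP//B3LYP-D3(BJ)/def2-SVP raises the barrier, counted from the separated molecules, by 6.1 kcal/mol.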